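Here are the drawn structures on our board: `[CH:3](/C(N(c1cc(c(c(c1)OC)OC)OC)Cc1cc(c(cc1)OC)F)=O)=[CH:7]\C.[cH:4]1[cH:9]o[cH:2][cH:6]1>>c1(N(Cc2cc(F)c(OC)cc2)C([C@@H:3]2[C@H:2]3O[C@@H:9]([C@H:7]2C)[CH:4]=[CH:6]3)=O)cc(c(OC)c(c1)OC)OC`. On the left we have the substrate, in which C3 and C7 are joined by a double bond. C3 carries the amide carbonyl and C7 carries a methyl group. Beside it sits the furan, a ring in which the oxygen is bonded to C9 and C2, with C4 and C6 between them. On the right, two bonds form, C7-C9 and C3-C2. C7-C3 falls to a single bond, as do C9-C4 and C6-C2, and C4-C6 becomes double. In the product the oxygen bridges C9 and C2.

This is a Diels-Alder reaction.

We take up a blind forecast now. The forecaster saw the structures, the bonds that change, the method and what was asked, and no number. The forecaster reasoned that the furan would be a poor diene. The forecaster argued that the reaction would sacrifice the stabilisation of that ring. It thought the alkene would be only modestly activated by a tertiary amide. The forecaster reasoned that the nitrogen lone pair would donate into the carbonyl and weaken its pull. The forecaster judged that the methyl group on C7 would weaken the alkene further. The forecaster inferred a figure for the barrier from these points.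

On the lengths, the forecaster reasoned that the carbonyl would polarise the double bond. The forecaster expected C7 to be the electrophilic end, with the larger acceptor coefficient. The forecaster expected C7-C9 to be the shorter of the two new bonds at the saddle point and C3-C2 to be the longer. The forecaster judged that the methyl group on C7 and the weak polarising power of the amide would keep the gap between them moderate.

Now we go to the calculation. The origin of geometries and energies is OrbMol v2, a neural network potential. The potential imitates ωB97M-V/def2-TZVPD. Energies and geometries both carry a correction from a small network taught on similar steps at the potential's target DFT level. Gas-phase electronic energy is meant, measured from the partners' complex.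

How high is the saddle point? We arrive at a barrier of 25.4 kcal/mol. The blind guess of 27.0 kcal/mol for the barrier turned out 1.6 kcal/mol too high. The step as a whole carries a -6.8 kcal/mol reaction energy between the two end minima. The start is one located arrangement of the partners, in one conformer, which need not be the lowest.

Next we look at the bonds themselves. GFN2-xTB provided the Wiberg bond orders and the charges. The two new bonds show a bond order of 0.46 for C7-C9 at the saddle point and a bond order of 0.30 for C3-C2. The alkene bond has a bond order of 1.41 for C7-C3. Inside the furan ring we read a bond order of 1.28 for C9-C4, a bond order of 1.55 for C4-C6 and a bond order of 1.33 for C6-C2. Between the partners, the furan has given up electron density at the transition state, and the substrate has taken up electron density at the saddle point.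

Now the distances. In the product we read C7-C9 measuring 1.56 Å at the product end beside C3-C2 of length 1.57 Å at the product end of the path. For the bond to C9 we have C7-C9 at 1.98 Å at the saddle. The guess of 2.10 Å for C7-C9 turned out 0.12 Å too long. The bond to C2 shows C3-C2 measuring 2.25 Å at the transition state. The forecast of 2.37 Å for C3-C2 ended up 0.12 Å too long. The carbonyl group on the alkene lies under the diene (endo), and the other approach is not told here.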